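`c1cc([C:9]([O:4][CH2:5][CH:8]=[CH2:7])=[S:3])ccn1`

Which bonds change in this step, and between which labelled atoms?

The bonds change in a ring of six atoms, S3, C9, O4, C5, C8 and C7, and the reaction as drawn is `c1cc([C:9]([O:4][CH2:5][CH:8]=[CH2:7])=[S:3])ccn1>>c1cc([C:9](=[O:4])[S:3][CH2:7][CH:8]=[CH2:5])ccn1`. As drawn, from left to right, this step is a [3,3] rearrangement of an O-allylic thiono compound to the S-allylic thiolo compound, drawn as one step.

On the left stands `[CH2:7]=[CH:8][CH2:5][O:4][C:9](=[S:3])c1ccncc1`. Its carbon C9 is a thiocarbonyl carbon bearing the sulfur S3 and the oxygen O4, and O4 carries an allyl chain through its methylene carbon C5. The terminal carbon of that chain is C7, and the six ring atoms lie here as an open chain with S3 and C7 at its two ends. On the right stands `[CH2:5]=[CH:8][CH2:7][S:3][C:9](=[O:4])c1ccncc1`, a carbonyl compound in which the allyl chain is attached to sulfur and runs the opposite way round: C7 is now the attached carbon and C5 the terminal one.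

The new bond is S3-C7, and it closes the ring. O4-C5 breaks, on the far side of the ring. C9-O4 rises to a double bond and S3-C9 drops to a single bond. C5-C8 rises to a double bond and C8-C7 drops to a single bond.

C9 bears a pyridine ring, attached at the carbon opposite the ring nitrogen. C5 and C7 each bear two hydrogens and C8 bears one, and the allyl chain carries no further group.

Throughout this class one molecule becomes another; energies, geometries and harmonic frequencies alike come from B3LYP-D3(BJ)/def2-SVP, gas phase; the two reaction energies told here are taken between the reactant and the product, each at its lowest located minimum, as the product side's energy less the reactant side's. A correction of -0.7 kcal/mol leads from this step's reaction energy of -10.5 kcal/mol in electronic energy to -11.2 kcal/mol with zero-point energy. Zero-point energy is what vibrations hold even at absolute zero; the number of molecules stays the same, so no free motion is traded for vibration: the correction comes from vibrations that have grown stiffer or softer. Leaving the class aside and counting all 14,077 computed steps in which one molecule becomes another, none larger than 26 non-hydrogen atoms, around a median of 0.0 kcal/mol, four in five of the corrections lie from -0.9 kcal/mol to +1.8 kcal/mol; a step of an unknown class can go by its electronic reaction energy alone, give or take 1.8 kcal/mol. In this class by itself 344 steps are counted: a median correction of -0.8 kcal/mol, with four in five from -1.0 kcal/mol to -0.7 kcal/mol; this step's own correction lies at the upper end of that range. On a further step of the class the estimate of the reaction energy with zero-point energy is its electronic reaction energy less 0.8 kcal/mol, give or take 0.2 kcal/mol (how far that range reaches from its median); what the margin covers is the correction's spread, not the error of a reaction energy. Worked on this step, the rule by the count of molecules keeps -10.5 kcal/mol; computed: -11.2 kcal/mol; 0.7 kcal/mol apart, inside the count's margin of 1.8 kcal/mol. By the class's rule the estimate is -10.5 kcal/mol less 0.8 kcal/mol, or -11.3 kcal/mol: a gap of 0.1 kcal/mol to the computed -11.2 kcal/mol, inside that rule's margin of 0.2 kcal/mol; the nearer estimate is the class's.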